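Here is the step as drawn: `CC(C)(C)[CH:1]=[C:3]=O.CC(Cl)=[C:4]=[O:7]>>C/C(Cl)=[C:4]1\[C@@H:1](C(C)(C)C)[C:3](=O)[O:7]1`. As drawn, from left to right, this step is a [2+2] cycloaddition of two ketenes to a 4-alkylidene beta-lactone (the diketene type).

What sits at the reacting atoms? On the left you have two ketenes. One is tert-butylketene: C1 carries a hydrogen and the tert-butyl group, and it is double-bonded to C3, the central ketene carbon, which holds the carbonyl oxygen. In the other ketene, C4 is the central carbon, double-bonded to O7 and to a carbon bearing a chlorine atom and a methyl group.

And the right-hand side? You find one molecule there, built around a four-membered ring of three carbons and one oxygen.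

Which bonds are new? C1-C4 forms, joining the carbon with the tert-butyl group to the central carbon of the chlorinated ketene. C3-O7 forms, joining the central carbon of tert-butylketene to the oxygen of its partner.

Which bonds are gone? No atom leaves its partner outright, but C1-C3 drops to a single bond, and C4-O7 drops to a single bond.

What does the drawing fix in the product? C1 is a stereocentre of one drawn configuration, and the double bond from C4 out of the ring has one drawn geometry.

The geometries come from B3LYP-D3(BJ)/def2-SVP and stay the same at both levels; by reaction energy is meant the difference between the separate, relaxed molecules of the two sides; the comparison is of electronic energies in the gas phase. The reaction energy of this step is -36.7 kcal/mol at M06-2X/def2-TZVP, -38.3 kcal/mol at ωB97M-V/def2-TZVP: the reaction energy shifts by -1.6 kcal/mol. In this class, with 134 steps counted, the same change of level shifts the reaction energy by -1.9 kcal/mol in the median, by -2.5 kcal/mol to -1.3 kcal/mol in eight of ten; this step is among those counted and lies inside that span. For a further step in this class, the estimate of the reaction energy at ωB97M-V/def2-TZVP is the value at M06-2X/def2-TZVP less 1.9 kcal/mol, with a margin of 0.6 kcal/mol (how far that span reaches from its median); it is the shift's spread that the margin measures: how near either level comes to the true value is another matter. This step by the rule: -36.7 kcal/mol less 1.9 kcal/mol comes to -38.6 kcal/mol, against -38.3 kcal/mol at ωB97M-V/def2-TZVP, 0.3 kcal/mol away, inside the margin.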